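Before any energy, I look at what sits on the reacting atoms: `C1CC[CH:6]=[N+:7]([O-:3])C1.C1COC([C:1]#[CH:2])O1>>C1CC[C@@H:6]2[N:7](C1)[O:3][CH:2]=[C:1]2C1OCCO1`. On the left partner, C6 and N7 both belong to a ring of six atoms. C6 carries one hydrogen and a ring methylene, and N7 carries O3 and the other ring methylene. On the right partner, C2 carries a hydrogen. C1 carries a five-membered ring with two oxygens, attached through the carbon that stands between those oxygens.

The step drawn here, read from left to right, is a 1,3-dipolar cycloaddition of a nitrone to an alkyne.

C6-C1 and O3-C2 are the new bonds. C6-N7 drops to a single bond, and C1-C2 is drawn triple on the left and double on the right. The product holds a new five-membered ring of C6, C1, C2, O3 and N7. At the saddle point, those reacting atoms form a ring of five.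

Anyone planning this reaction has two questions. How high is the barrier? And how far does that number differ from one level to the next?

The level is B3LYP-D3(BJ)/def2-SVP in the gas phase, the energies are given in electronic energy and a barrier is counted from the complex of the two partners, unless something else is named. The saddle point and the minima on both sides were optimised at that level, and each of the other levels here is a single point on those structures. The calculation gives a barrier of 15.0 kcal/mol in electronic energy above the complex of the two partners at B3LYP-D3(BJ)/def2-SVP in the gas phase. For the whole step, the figure is a -41.4 kcal/mol reaction energy in electronic energy between the minima at the two ends of the path at B3LYP-D3(BJ)/def2-SVP in the gas phase.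

I start by keeping the functional and changing the basis set. The first single point carries a barrier of 14.9 kcal/mol in electronic energy above the complex of the two partners at B3LYP-D3(BJ)/6-31G(d)//B3LYP-D3(BJ)/def2-SVP in the gas phase. The whole step comes out as a -41.8 kcal/mol reaction energy in electronic energy between the minima at the two ends of the path at B3LYP-D3(BJ)/6-31G(d)//B3LYP-D3(BJ)/def2-SVP in the gas phase. With B3LYP-D3(BJ)/def2-SVP as the reference, B3LYP-D3(BJ)/6-31G(d)//B3LYP-D3(BJ)/def2-SVP moves the barrier, counted from the complex of the two partners, by no more than 0.1 kcal/mol, in electronic energy in the gas phase: the two values count as about the same.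

A further basis set comes next, and with it the step has a barrier of 18.0 kcal/mol in electronic energy above the complex of the two partners at B3LYP-D3(BJ)/def2-TZVP//B3LYP-D3(BJ)/def2-SVP in the gas phase. Its figure for the whole step is a -34.9 kcal/mol reaction energy in electronic energy between the minima at the two ends of the path at B3LYP-D3(BJ)/def2-TZVP//B3LYP-D3(BJ)/def2-SVP in the gas phase. With B3LYP-D3(BJ)/def2-SVP as the reference, B3LYP-D3(BJ)/def2-TZVP//B3LYP-D3(BJ)/def2-SVP gives a barrier, counted from the complex of the two partners, that is 3.0 kcal/mol higher, in electronic energy in the gas phase.

The next two levels keep that basis set and swap the functional. One of them carries a barrier of 15.5 kcal/mol in electronic energy above the complex of the two partners at PBE0-D3(BJ)/def2-TZVP//B3LYP-D3(BJ)/def2-SVP in the gas phase. Over the whole step it has a -44.1 kcal/mol reaction energy in electronic energy between the minima at the two ends of the path at PBE0-D3(BJ)/def2-TZVP//B3LYP-D3(BJ)/def2-SVP in the gas phase. With B3LYP-D3(BJ)/def2-SVP as the reference, PBE0-D3(BJ)/def2-TZVP//B3LYP-D3(BJ)/def2-SVP moves the barrier, counted from the complex of the two partners, by no more than 0.5 kcal/mol, in electronic energy in the gas phase: the two values count as about the same.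

The other one carries a barrier of 19.5 kcal/mol in electronic energy above the complex of the two partners at M06-2X/def2-TZVP//B3LYP-D3(BJ)/def2-SVP in the gas phase. Its whole step comes out as a -40.2 kcal/mol reaction energy in electronic energy between the minima at the two ends of the path at M06-2X/def2-TZVP//B3LYP-D3(BJ)/def2-SVP in the gas phase. With B3LYP-D3(BJ)/def2-SVP as the reference, M06-2X/def2-TZVP//B3LYP-D3(BJ)/def2-SVP gives a barrier, counted from the complex of the two partners, that is 4.5 kcal/mol higher, in electronic energy in the gas phase.

The last level changes functional and basis set at once. Here the step has a barrier of 19.6 kcal/mol in electronic energy above the complex of the two partners at ωB97X-D/6-311+G(d,p)//B3LYP-D3(BJ)/def2-SVP in the gas phase. For the whole step, the figure is a -40.5 kcal/mol reaction energy in electronic energy between the minima at the two ends of the path at ωB97X-D/6-311+G(d,p)//B3LYP-D3(BJ)/def2-SVP in the gas phase. With B3LYP-D3(BJ)/def2-SVP as the reference, ωB97X-D/6-311+G(d,p)//B3LYP-D3(BJ)/def2-SVP gives a barrier, counted from the complex of the two partners, that is 4.6 kcal/mol higher, in electronic energy in the gas phase.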